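`C[C:7](C)=[S+:8][O-:4].COC[C:3]#[CH:9]`

Start with a ring of five atoms, C7, S8, O4, C9 and C3, and write out the step that closes it: `C[C:7](C)=[S+:8][O-:4].COC[C:3]#[CH:9]>>COC[C:3]1=[CH:9][O:4][S:8][C:7]1(C)C`. As drawn, from left to right, this step is a 1,3-dipolar cycloaddition of a sulfine (a thiocarbonyl oxide) to an alkyne.

What can you read off the drawing? The sulfine brings C7, with its two methyl groups, then S8 and O4; S8 carries the formal positive charge and O4 the formal negative one. The alkyne brings C3, which bears the methoxymethyl group, and C9, which bears a hydrogen. Two bonds form: C7-C3 and O4-C9. C7-S8 drops to a single bond, and C3-C9 drops to a double bond.

Now, how high is the barrier? You face one saddle point and several numbers, all of them correct. Which kind of energy do you quote, and from which zero do you count? Take these questions in turn.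

Settle the convention first. The setting, unless another is named: electronic energy, ωB97M-V/def2-TZVP//B3LYP-D3(BJ)/def2-SVP, the gas phase, with a barrier measured from the separated molecules. In that setting the calculation finds a barrier of 24.2 kcal/mol above the separated molecules, in electronic energy at ωB97M-V/def2-TZVP//B3LYP-D3(BJ)/def2-SVP in the gas phase.

Now walk through the kinds of energy, keeping the same zero. What about zero-point energy? The step then has a barrier of 25.3 kcal/mol above the separated molecules, in electronic energy with zero-point energy at ωB97M-V/def2-TZVP//B3LYP-D3(BJ)/def2-SVP in the gas phase. And enthalpy? Here the step has a barrier of 24.7 kcal/mol above the separated molecules, in enthalpy at ωB97M-V/def2-TZVP//B3LYP-D3(BJ)/def2-SVP in the gas phase.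

Next comes the quantity that enters a rate expression: the difference between the transition state and the state from which you count, with the thermal terms at a given temperature included. Where does that put our step? The calculation arrives at a barrier of 38.2 kcal/mol above the separated molecules, in free energy (harmonic, 1 atm) at ωB97M-V/def2-TZVP//B3LYP-D3(BJ)/def2-SVP in the gas phase. And how large is the step away from bare electronic energy? The barrier, counted from the separated molecules, rises by 14.0 kcal/mol when free energy (harmonic, 1 atm) takes the place of electronic energy at B3LYP-D3(BJ)/def2-SVP in the gas phase.

How are the low modes handled? Treated after Grimme, they give a barrier of 38.8 kcal/mol above the separated molecules, in free energy (low modes after Grimme, 1 atm) at ωB97M-V/def2-TZVP//B3LYP-D3(BJ)/def2-SVP in the gas phase. Then comes the standard state. Switch it, with the harmonic treatment, and you have a barrier of 36.3 kcal/mol above the separated molecules, in free energy (harmonic, 1 M) at ωB97M-V/def2-TZVP//B3LYP-D3(BJ)/def2-SVP in the gas phase. Take the low modes after Grimme with that same standard state, and you reach a barrier of 36.9 kcal/mol above the separated molecules, in free energy (low modes after Grimme, 1 M) at ωB97M-V/def2-TZVP//B3LYP-D3(BJ)/def2-SVP in the gas phase.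

Every one of these barriers counts from the separated molecules. From where else can you count? The two partners also form a complex, the minimum at the reactant end of the path. From that complex the calculation reports a barrier of 30.2 kcal/mol above the complex of the two partners, in electronic energy at ωB97M-V/def2-TZVP//B3LYP-D3(BJ)/def2-SVP in the gas phase. In free energy, the same complex gives a barrier of 33.0 kcal/mol above the complex of the two partners, in free energy (harmonic, 1 atm) at ωB97M-V/def2-TZVP//B3LYP-D3(BJ)/def2-SVP in the gas phase. How far apart do the two zeros lie? Counted from the complex of the two partners the barrier in electronic energy at B3LYP-D3(BJ)/def2-SVP in the gas phase is 9.2 kcal/mol higher than counted from the separated molecules. One caution: in a basis of this size each partner borrows the other's basis functions once the two are close, which lowers the complex and the transition state by a few kcal/mol against the separated molecules (basis-set superposition).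

Where does the step lead? It leads to the ring of `COCC1=COSC1(C)C`. The step has a reaction energy that comes to -49.6 kcal/mol between the minima at the two ends of the path, in electronic energy at B3LYP-D3(BJ)/def2-SVP in the gas phase. The path shows a reaction energy that comes to -40.9 kcal/mol between the minima at the two ends of the path, in electronic energy at ωB97M-V/def2-TZVP//B3LYP-D3(BJ)/def2-SVP in the gas phase.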